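The forecaster had the pair of structures and the list of bonds that change in front of it, and it had no number from the calculation. A drawing tells which atoms are joined; it says nothing about how high the climb is or how long the stretched bonds get.

The step as drawn is `C=[C:6](O)[C:1](=[O:8])/[C:3](O)=[CH:5]\N>>C=[C:6](O)[CH:5](N)[C:3](O)=[C:1]=[O:8]`. Read the left side first. The reactant has a carbonyl carbon, C1, double bonded to O8. C1 carries C6 on one side, a carbon with a hydroxy group and a methylene end, and C3 on the other. C3 bears a second hydroxy group and is double bonded to C5, and C5 bears the amino group and one hydrogen. On the right side C6 sits on C5, and C1 stands between C3 and O8 as the middle carbon of a ketene. So C6-C5 forms, C1-C6 breaks, C1-C3 rises to a double bond and C3-C5 drops to a single bond. C1 and C5 are both joined to C3, so the group on C6 walks across a three-carbon unit.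

The forecaster pictured a one-to-three shift of a carbon group through a four-membered arrangement of C1, C3, C5 and C6. It reasoned that the orbitals would be unfavorable for such a shift in a single move. It expected a polarized transition state that would be hard to reach. The forecaster argued that the hydroxy group on C6 would let that carbon carry positive charge. It thought the hydroxy group on C3 and the growing ketene could take up negative charge at C5, though it was mistaken about the hydroxy group, which is a π donor and cannot take up that charge by conjugation. It also reasoned that the amino group on C5 would resist negative charge there and weaken this help. The forecaster inferred a figure for the barrier from these points. The forecaster reasoned that poor overlap in a four-atom geometry would keep both partial bonds long and rather symmetric. It guessed a length for each of C1-C6 and C6-C5 on that ground. It pictured the transition state as central between reactant and product.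

With the forecast laid out, the calculation can speak, one item after the other. The level is ωB97M-V/def2-TZVP//B3LYP-D3(BJ)/def2-SVP in the gas phase and the energies are given in electronic energy, unless something else is named; a barrier is counted from the minimum at the reactant end of the path. How high is the climb? For this shift the calculation gives a barrier in electronic energy above the minimum at the reactant end of the path at ωB97M-V/def2-TZVP//B3LYP-D3(BJ)/def2-SVP in the gas phase that comes to 71.0 kcal/mol. The blind forecast of 42.0 kcal/mol for the barrier in electronic energy above the minimum at the reactant end of the path at ωB97M-V/def2-TZVP//B3LYP-D3(BJ)/def2-SVP in the gas phase was 29.0 kcal/mol too low. For the step as a whole it has a reaction energy of 19.7 kcal/mol in electronic energy between the minima at the two ends of the path at ωB97M-V/def2-TZVP//B3LYP-D3(BJ)/def2-SVP in the gas phase. Along the path the bonds change in one stage.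

What shape does the transition state take? Start with the two bonds that carry the shift. Take C1-C6, the bond that breaks, with a C1-C6 distance of 1.50 Å at the reactant end of the path and a C1-C6 distance of 1.75 Å at the transition state. The forecast of 2.05 Å for C1-C6 was 0.30 Å too long. For C6-C5, the new bond, the optimised structures have a C6-C5 distance of 1.53 Å at the product end of the path and a C6-C5 distance of 1.87 Å at the transition state. The forecast of 2.15 Å for C6-C5 was 0.28 Å too long.

What about the atoms and the bonds themselves? Charges are IAO charges and bond orders are Wiberg bond orders in the IAO basis, at B3LYP-D3(BJ)/def2-SVP. C6, the carbon on the move, carries 0.19 e on C6 at the reactant end of the path and 0.14 e on C6 at the transition state. Its old neighbour C1 carries 0.27 e on C1 at the reactant end of the path and 0.24 e on C1 at the transition state. Its new neighbour C5 carries -0.02 e on C5 at the reactant end of the path and 0.05 e on C5 at the transition state. By these charges, the forecaster's guess of negative charge at C5 does not hold.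

The two bonds that form and break show C6-C5 with a bond order of 0.52 and C1-C6 with a bond order of 0.59. Three other bonds show C1-C3 with a bond order of 1.46, C1-O8 with a bond order of 1.65 and C3-C5 with a bond order of 1.02. How far along is each of the two bonds that carry the shift? C6-C5 stands at 55% of its change in bond order, and C1-C6 stands at 42% of its change in bond order. On average the two forming and breaking bonds stand at 48% of their change in bond order. The blind forecast that the transition state would be central holds: this is a central transition state.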